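What can be read off the drawings before any energy is known? The diene `Cl[C:7]1=[CH:5][CH:4]=[CH:1]C1` is a five-membered ring with chlorine on C7, one end of the diene chain C7, C5, C4, C1; C1 at the other end bears only hydrogen, and an unlabelled methylene carbon joins C1 to C7. The partner `C[CH:8]=[O:3]` has a methyl group on the carbonyl carbon C8, next to O3. C7-C8 forms and C1-O3 forms, while C5-C4 rises to a double bond and C7-C5, C4-C1 and C8-O3 drop to single bonds. The product `C[C@H:8]1[O:3][C@H:1]2[CH:4]=[CH:5][C@:7]1(Cl)C2` is a bridged ether with chlorine at the bridgehead C7. The reacting atoms form a ring of six atoms at the endo transition state.

The forecaster reasoned that a carbonyl group is a reluctant two-atom partner because its pi bond is strong and polarized. It reasoned that the chlorine on C7 would push the barrier up a little further. For the reaction energy the forecaster argued that trading two pi bonds for two sigma bonds should release energy, but that the strong carbonyl pi bond and the bicyclic frame should take some of it back.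

Which convention must be fixed before a number means anything? Here barriers are counted from the separated molecules; unless something else is named they are given in electronic energy, in the gas phase, at ωB97M-V/def2-TZVP//B3LYP-D3(BJ)/def2-SVP. On that footing the saddle point stands at a 20.5 kcal/mol barrier in electronic energy above the separated molecules at ωB97M-V/def2-TZVP//B3LYP-D3(BJ)/def2-SVP in the gas phase. The blind forecast of 28.0 kcal/mol for the barrier in electronic energy above the separated molecules at ωB97M-V/def2-TZVP//B3LYP-D3(BJ)/def2-SVP in the gas phase was 7.5 kcal/mol too high. Across the whole step, the blind forecast of -14.0 kcal/mol for the reaction energy in electronic energy between the separate, relaxed molecules of the two sides at ωB97M-V/def2-TZVP//B3LYP-D3(BJ)/def2-SVP in the gas phase was 1.7 kcal/mol too low, which counts as a hit.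

What does the kind of energy do to this figure? With vibrations in their ground state, going from electronic energy to electronic energy with zero-point energy at B3LYP-D3(BJ)/def2-SVP in the gas phase raises the barrier, counted from the separated molecules, by 2.5 kcal/mol. For the thermal step, going from electronic energy to enthalpy at B3LYP-D3(BJ)/def2-SVP in the gas phase raises the barrier, counted from the separated molecules, by 1.3 kcal/mol. Next in line is a 36.3 kcal/mol barrier in free energy (harmonic, 1 atm) above the separated molecules at ωB97M-V/def2-TZVP//B3LYP-D3(BJ)/def2-SVP in the gas phase. How are the soft vibrations handled? Treated otherwise, they leave a 36.3 kcal/mol barrier in free energy (low modes after Grimme, 1 atm) above the separated molecules at ωB97M-V/def2-TZVP//B3LYP-D3(BJ)/def2-SVP in the gas phase. The standard state of a free energy names the concentration or pressure at which every species is taken, a molar concentration being the usual choice for dissolved species. With that choice the calculation has a 34.4 kcal/mol barrier in free energy (harmonic, 1 M) above the separated molecules at ωB97M-V/def2-TZVP//B3LYP-D3(BJ)/def2-SVP in the gas phase.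

From where is the climb counted? The two molecules can meet in a complex, and from there the calculation finds a 25.2 kcal/mol barrier in electronic energy above the complex of the two partners at ωB97M-V/def2-TZVP//B3LYP-D3(BJ)/def2-SVP in the gas phase. In the other kind of energy this second zero yields a 30.5 kcal/mol barrier in free energy (harmonic, 1 atm) above the complex of the two partners at ωB97M-V/def2-TZVP//B3LYP-D3(BJ)/def2-SVP in the gas phase.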